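`C/[CH:3]=[N+:2](\[O-:5])[CH:7](C)C`

One bond has to be made and one has to be broken: C3-C7 forms and C7-N2 breaks. The starting structure `C/[CH:3]=[N+:2](\[O-:5])[CH:7](C)C` carries a formal positive charge on N2 and a formal negative charge on O5. N2 is drawn with a double bond to C3, a single bond to O5 and a single bond to C7, the central carbon of an isopropyl group. C3 bears one hydrogen and one methyl group. In the product `C[CH:3]([N:2]=[O:5])[CH:7](C)C` the isopropyl carbon C7 is attached to C3, and both formal charges are gone. As drawn, C3-N2 drops to a single bond, and N2-O5 rises to a double bond. The isopropyl group thus moves from nitrogen to the neighbouring carbon. The atoms C3, N2 and C7 make up a three-membered ring at the transition state, while the changing bond N2-O5 lies outside that ring.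

Several things are open. How high is the energy along the way? Where on the path does the transition state lie? Which of the two bonds to C7 has come further there? Do the bond changes fall into one stage or into several?

Two conventions are needed for the journey from the reactant end to the product end. For the energies, the level is B3LYP-D3(BJ)/def2-SVP in the gas phase and the energies are given in electronic energy, unless something else is named; a barrier is counted from the minimum at the reactant end of the path. For the electronic quantities, the charges are IAO charges and the bond orders are of Wiberg's kind, in the IAO basis.

The place to look near the start of the stretch is C7, with its bond to nitrogen and its distance to C3: at 4% of the stretch of the path in which the bonds change the electronic energy at B3LYP-D3(BJ)/def2-SVP in the gas phase is 30.7 kcal/mol above the minimum at the reactant end of the path, with C3-C7 at 2.38 Å (bond order 0.01), C7-N2 at 1.64 Å (0.80).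

The next matter is the top of the profile and its position. On this path the transition state lies at 47% of the stretch of the path in which the bonds change. By another criterion, judged by how far the bond changes have come, the transition state is central. The climb to this saddle point comes out as a 57.2 kcal/mol barrier in electronic energy above the minimum at the reactant end of the path at B3LYP-D3(BJ)/def2-SVP in the gas phase. A single-point energy on the same geometry gives a 58.9 kcal/mol barrier in electronic energy above the minimum at the reactant end of the path at ωB97M-V/def2-TZVP//B3LYP-D3(BJ)/def2-SVP in the gas phase.

With the summit located, the two bonds to the migrating carbon can be compared. In the computed structure, at the transition state, C7-N2 is further along than C3-C7. The midpoints of the two changes can be placed on the path as well: C7-N2 is half changed at 36% of the stretch of the path in which the bonds change, and C3-C7 is half changed at 56% of that stretch. As for the number of stages, along the path the bonds change in one stage.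

What remains is the product end of the stretch. There the question is where C7 stands relative to its new partner C3 and to the nitrogen it has left, and what energy the molecule has at that point: at 98% of the stretch of the path in which the bonds change the electronic energy at B3LYP-D3(BJ)/def2-SVP in the gas phase is 27.2 kcal/mol above the minimum at the reactant end of the path, with C3-C7 at 1.70 Å (bond order 0.88), C7-N2 at 2.30 Å (0.04).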